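The drawn step is `C[C:5](C)(O)[C:2](C)(C)[NH:8][CH:1]=O>>C[C:5](C)(O)[CH:1]=O.C[C:2](C)=[NH:8]`. The forecaster thought of a four-centre rearrangement on seeing it. The forecaster pictured the formyl carbon C1 being handed from N8 to C5 as the link between the two quaternary carbons is severed.

What changes can be read off the drawing. C5 carries the hydroxyl group and two methyl groups, C2 carries two methyl groups and N8, and N8 carries the formyl group. C5-C1 forms, C5-C2 and N8-C1 break, and C2-N8 rises to a double bond. The reacting atoms C5, C2, N8 and C1 form a ring of four atoms at the transition state.

How high should the climb be? The forecaster reasoned that four-centre shifts of this kind should suffer from poor orbital overlap. Several features should temper that cost. The forecaster reasoned that a bond between two fully substituted carbons should be weak. The hydroxyl on C5 should donate electron density into the forming bond, and the oxygen on C1 should keep that carbon electrophilic. The forecaster reasoned that N8 should be a reasonable leaving partner because its lone pair would pass straight into the imine with C2. Three strong sigma bonds would still be changing at once with poor overlap, and the forecaster expected the barrier to stay high.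

What should the two changing bonds to C1 look like at the saddle point? The forecaster expected C5-C1 to be long still because C1 would have to travel around C2. The breaking N8-C1 bond should be stretched.

Where on the path should the saddle point lie? With the bonds to C1 part made and part broken and C5-C2 extended as well, the forecaster judged that it should lie in the central region.

Now the calculation, and the height of the climb. The level is B3LYP-D3(BJ)/def2-SVP in the gas phase and the energies are given in electronic energy, unless something else is named; a barrier is counted from the minimum at the reactant end of the path. The two ends of the path are separated by a reaction energy in electronic energy between the minima at the two ends of the path at B3LYP-D3(BJ)/def2-SVP in the gas phase that comes to 23.2 kcal/mol. For the saddle point, the calculation arrives at a barrier in electronic energy above the minimum at the reactant end of the path at M06-2X/def2-TZVP//B3LYP-D3(BJ)/def2-SVP in the gas phase that comes to 96.4 kcal/mol. A second functional brings a barrier in electronic energy above the minimum at the reactant end of the path at ωB97M-V/def2-TZVP//B3LYP-D3(BJ)/def2-SVP in the gas phase that comes to 96.5 kcal/mol. The functional of the geometries brings a barrier in electronic energy above the minimum at the reactant end of the path at B3LYP-D3(BJ)/def2-SVP in the gas phase that comes to 89.8 kcal/mol. The blind forecast of 50.0 kcal/mol for the barrier in electronic energy above the minimum at the reactant end of the path at B3LYP-D3(BJ)/def2-SVP in the gas phase came out 39.8 kcal/mol too low.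

Next, the geometry of the bonds to C1. For the new bond the optimised structures give a C5-C1 distance of 1.53 Å at the product end of the path and a C5-C1 distance of 2.20 Å at the transition state. The forecast of 2.10 Å for C5-C1 came out 0.10 Å too short, which counts as a hit.

The same structures give an N8-C1 distance of 1.36 Å at the reactant end of the path and an N8-C1 distance of 1.54 Å at the transition state. The forecast of 1.90 Å for N8-C1 came out 0.36 Å too long.

What of the link between the quaternary carbons? The optimised structures have a C5-C2 distance of 1.59 Å at the reactant end of the path and a C5-C2 distance of 2.65 Å at the transition state. C5-C2 at the transition state, 2.65 Å, is longer than C5-C1, 2.20 Å.

How far has each bond come at the saddle point? By bond order is meant the Wiberg bond order in the IAO basis, by charge the IAO charge. The calculation has a bond order of 0.39 for C5-C1 at the transition state, a bond order of 0.18 for C5-C2 and a bond order of 0.79 for N8-C1. The imine link shows a bond order of 1.31 for C2-N8. The atoms of the severed link carry C5 with a charge of 0.24 e at the reactant end of the path and C5 with a charge of 0.07 e at the transition state, with C2 with a charge of 0.13 e at the reactant end of the path and C2 with a charge of 0.27 e at the transition state.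

In terms of progress, C5-C1 has made 41% of its change in bond order. C5-C2 has made 81% of its change in bond order. N8-C1 has made 38% of its change in bond order. C5-C2 is further along than C5-C1 at the transition state, and at the transition state, N8-C1 is less advanced than C5-C2. Along the path C5-C2 changes before N8-C1, and along the path the bonds change in one stage.

The remaining question is the place of the saddle point on the path. The three forming and breaking bonds have made 53% of their change in bond order on average at the transition state, and the structure has a synchronicity of 0.74 at the transition state. For the position, the blind forecast that the transition state would be central holds: this is a central transition state.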